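Bonds to track in `N#CC[C:4]#[N+:3][S-:9].FC(F)(F)Oc1cccc([CH:6]=[O:8])c1>>N#CC[C:4]1=[N:3][S:9][O:8][C@@H:6]1c1cccc(OC(F)(F)F)c1`: C4-C6 forms and S9-O8 forms, two new bonds, and nothing on the drawing breaks outright. C6-O8 drops to a single bond. C4-N3 is drawn triple on the left and double on the right. On the left, N3 carries the formal plus and S9 the formal minus, while C4 bears a methylene that carries a cyano group. The other partner is an aromatic aldehyde: C6 is the carbonyl carbon, O8 is its oxygen, and the benzene ring bears a trifluoromethoxy group meta to the carbonyl. The product carries a five-membered ring. Walking round it gives C4, N3, S9, O8, C6 and back to C4, and C6 is drawn as a stereocentre.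

The step drawn here, read from left to right, is a 1,3-dipolar cycloaddition of a nitrile sulfide to a carbonyl group. This way round is computed here as a rival to the other one; whether partners of these two kinds take it in an experiment is not said here.

Open questions for later me: How high is the saddle point over the starting complex? How much of that number stays put when the energy method is swapped on the same geometries? What does a continuum solvent do to it? And where does the step end up?

One saddle point can carry several correct barriers, so pin down the convention now. For these notes, barriers are counted from the complex of the two partners; unless something else is named they are given in electronic energy, in the gas phase, at ωB97M-V/def2-TZVP//B3LYP-D3(BJ)/def2-SVP. This saddle point has a barrier in electronic energy above the complex of the two partners at ωB97M-V/def2-TZVP//B3LYP-D3(BJ)/def2-SVP in the gas phase that comes to 19.8 kcal/mol.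

Now the methods side by side: on the geometries optimised at B3LYP-D3(BJ)/def2-SVP, the saddle point's and those of the minima on both sides, the barrier in electronic energy above the complex of the two partners in the gas phase comes to 18.8 kcal/mol at B3LYP-D3(BJ)/def2-SVP, 21.3 kcal/mol at B3LYP/6-31G(d), 22.1 kcal/mol at M06-2X/6-31G(d), 21.6 kcal/mol at ωB97X-D/def2-TZVP and 19.8 kcal/mol at ωB97M-V/def2-TZVP. Each alternative is worth writing down as a shift against the level that produced the geometries. Taking them one at a time, going from B3LYP-D3(BJ)/def2-SVP to B3LYP/6-31G(d)//B3LYP-D3(BJ)/def2-SVP, in electronic energy in the gas phase, raises the barrier, counted from the complex of the two partners, by 2.5 kcal/mol. Next, going from B3LYP-D3(BJ)/def2-SVP to M06-2X/6-31G(d)//B3LYP-D3(BJ)/def2-SVP, in electronic energy in the gas phase, raises the barrier, counted from the complex of the two partners, by 3.3 kcal/mol. Then, going from B3LYP-D3(BJ)/def2-SVP to ωB97X-D/def2-TZVP//B3LYP-D3(BJ)/def2-SVP, in electronic energy in the gas phase, raises the barrier, counted from the complex of the two partners, by 2.8 kcal/mol.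

Two solvents remain, each treated with two continuum models. With the first solvent, going from the gas phase to a conductor-like polarizable continuum model of acetonitrile at B3LYP-D3(BJ)/def2-SVP, in electronic energy, raises the barrier, counted from the complex of the two partners, by 1.5 kcal/mol. For its other model, going from the gas phase to the SMD (solvation model based on density) continuum model of acetonitrile at B3LYP-D3(BJ)/def2-SVP, in electronic energy, raises the barrier, counted from the complex of the two partners, by 2.1 kcal/mol. With the second solvent, going from the gas phase to a conductor-like polarizable continuum model of toluene at B3LYP-D3(BJ)/def2-SVP, in electronic energy, moves the barrier, counted from the complex of the two partners, by 0.7 kcal/mol, which counts as about the same. For its other model, going from the gas phase to the SMD (solvation model based on density) continuum model of toluene at B3LYP-D3(BJ)/def2-SVP, in electronic energy, raises the barrier, counted from the complex of the two partners, by 1.4 kcal/mol.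

Last, where the step leads. The step closes with a -8.1 kcal/mol reaction energy in electronic energy between the minima at the two ends of the path at B3LYP-D3(BJ)/def2-SVP in the gas phase. The same step shows a -22.6 kcal/mol reaction energy in electronic energy between the minima at the two ends of the path at ωB97M-V/def2-TZVP//B3LYP-D3(BJ)/def2-SVP in the gas phase.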